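Given the step `C(=O)(N1CCN(c2ccc(N3C(O[C@@H](CNC(C)=O)C3)=O)cc2F)CC1)[C:7](=O)/[CH:5]=[CH:2]/c1ccsc1.[S-:3]CCO>>O1C(=O)N(c2cc(c(cc2)N2CCN(CC2)C(/[C:7](=[CH:5]\[C@@H:2](c2cscc2)[S:3]CCO)[O-])=O)F)C[C@@H]1CNC(C)=O`, how high is the barrier and how long is C2-S3 at the saddle?

In the reactants, C2 and C5 are joined by a double bond. C2 carries a thiophene ring and one hydrogen, and C5 carries one hydrogen. C7 is a ketone carbon bonded to C5 and to the carbonyl carbon of an amide. S3 bears the negative charge of the hydroxyethanethiolate. In the product, C2-S3 forms, C5-C2 becomes a single bond, C7-C5 becomes double, and the oxygen on C7 ends singly bonded and bears the negative charge. This is a conjugate addition of a thiolate to an unsaturated carbonyl compound.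

The forecaster had the structures, the bonds that change, the method and what was asked, but no number. The forecaster reasoned that the neighbouring amide carbonyl would strongly activate the acceptor and help to stabilize the enolate. It thought that the thiophene ring would work slightly the other way, since its conjugation with the alkene would be lost. The forecaster reasoned that a bare thiolate would be a strong nucleophile in the gas phase. It also thought that the hydroxyl group and weak contacts from the partner would stabilize the charge in the reactants. Some of that help should be given up at the saddle point, so a barrier should remain. The forecaster expected the product to be clearly favoured, since the charge would move from sulfur onto a delocalized oxygen system. It judged that this would favour an early transition state. It concluded that the barrier should be low and that the forming C2-S3 bond should be long at the transition state.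

OrbMol v2 (a neural network potential) gave both energies and geometries. The potential imitates ωB97M-V/def2-TZVPD. Geometries and energies both include a correction from a small network trained on similar steps at the potential's target DFT level. As to the energies, the measure is gas-phase electronic energy, from the two partners' complex.

The calculation gives the step a 7.2 kcal/mol barrier. The blind forecast of 5.0 kcal/mol for the barrier turned out 2.2 kcal/mol too low. The two minima differ by an energy change of 2.9 kcal/mol, from start to end of the path. At this level, and measured from the partners' complex, the step is uphill, so the guess of a clearly favoured product did not hold. The start is one located arrangement of the partners, in one conformer, which need not be the lowest.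

Now the bonds and the charge. GFN2-xTB supplied charges and Wiberg bond orders. The saddle point has a C2-S3 bond order of 0.36 at the transition state, along with a C5-C2 bond order of 1.45 and a C7-C5 bond order of 1.27. Between the partners, the hydroxyethanethiolate has given up electron density at the saddle point, and the substrate has taken up electron density at the saddle point.

For the new bond, the product shows a C2-S3 length of 1.89 Å at the end of the path. The optimised saddle point has C2-S3 of length 2.40 Å. The guess of 2.50 Å for C2-S3 lay 0.10 Å too long. The drawing leaves out a hydrogen bond from a hydroxyl hydrogen to S3, present at all three points. The saddle point lies below the separated partners.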